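Student: Which bonds change in this bicyclic compound, atom by atom, and what barrier goes with the step?

Tutor: Start with the groups on the reacting atoms in the step as drawn, `COC(=O)[C@:8]12[C@](C)(SC)C[C@H:7]([CH:4]=[CH:5]1)[O:3][C:6]2=O>>COC(=O)[C:8]1=[CH:5][CH:4]=[CH:7]C[C@@]1(C)SC.O=[C:6]=[O:3]`. As drawn, from left to right, this step is a retro-Diels-Alder loss of carbon dioxide from the bicyclic adduct of a 2-pyrone and an alkene. C8 carries the ester group, and its other neighbours are C4's partner C5, the carbonyl carbon C6, and a ring carbon that bears a methyl group and a methylthio group. C7 carries one hydrogen, and its other neighbours are C4, O3 and a methylene group, which links it to that substituted carbon. C4 and C5 share a double bond, and C6 is bonded to O3 as part of a lactone. Three two-atom bridges span C8 and C7: one through C5 and C4, one through C6 and O3, and one through the substituted carbon and the methylene group. Two bonds break, C8-C6 and C7-O3. C6 leaves with its two oxygens as carbon dioxide, and in that molecule O3-C6 rises to a double bond. In the remaining six-membered ring, C8-C5 rises to a double bond, C4-C7 rises to a double bond and C5-C4 drops to a single bond. The product ring holds a diene with the ester group on C8 at one end and a hydrogen on C7 at the other.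

A solvent model enters by single points alone, on the geometries optimised in the gas phase; a barrier is counted from the reactant at its lowest located minimum; the level is B3LYP-D3(BJ)/def2-SVP throughout, and the kind of energy is electronic. This step's barrier is 28.5 kcal/mol in the gas phase and 27.7 kcal/mol in a conductor-like polarizable continuum model of toluene, and the shift is -0.8 kcal/mol. Taking the 400 counted steps of the class together, the shift of the barrier has -0.9 kcal/mol as its median and -1.2 kcal/mol to -0.3 kcal/mol as the span of eight in ten; this step belongs to those counted and lies within that span. For a further step that belongs to this class, its barrier in the gas phase less 0.9 kcal/mol stands for the one in the conductor-like model of toluene; the margin that goes with the estimate is 0.6 kcal/mol, the farthest that the span runs from its median; no error of a continuum model is in that margin, only the spread of the shift; at 0.6 kcal/mol the margin is over half of the median's 0.9 kcal/mol: the rule says which way the barrier shifts rather than how far. With this step's own numbers the rule reads 28.5 kcal/mol less 0.9 kcal/mol, or 27.6 kcal/mol, beside 27.7 kcal/mol computed in the conductor-like model of toluene; the gap, 0.1 kcal/mol, lies inside the margin; with nothing taken off the gap would be 0.8 kcal/mol. B3LYP-D3(BJ)/def2-SVP puts this step's gas-phase barrier too low: on the same geometries ωB97M-V/def2-TZVP gives 35.6 kcal/mol.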